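`C/[C:1](c1c(F)c(F)c(F)c(F)c1F)=[S+:2]\[O-:4].N#C[C:3]#[C:9]C#N>>C[C@@:1]1(c2c(F)c(F)c(F)c(F)c2F)[S:2][O:4][C:9](C#N)=[C:3]1C#N`

`CC/[C:1](C)=[S+:2]/[O-:4].N#C[C:3]#[C:9]C#N>>CC[C@@:1]1(C)[S:2][O:4][C:9](C#N)=[C:3]1C#N`

The two reactions drawn here belong to one class: read from left to right, each is a 1,3-dipolar cycloaddition of a sulfine (a thiocarbonyl oxide) to an alkyne.

The single change between the two structures is one group on C1 of the sulfine: the pentafluorophenyl member carries there a benzene ring with five fluorine atoms, bound through its one unfluorinated carbon, and the ethyl member carries a two-carbon chain. C1 also bears a methyl group in both members and is doubly bonded to S2, which has a formal positive charge. S2 is bonded to O4, which has a formal negative charge. The partner in both members is an alkyne whose carbons C3 and C9 are joined by a triple bond, each of them bearing a cyano group. Two new bonds form in each reaction: C1-C3 joins the sulfine carbon to one alkyne carbon, and O4-C9 joins the sulfine oxygen to the other. No drawn bond breaks outright. C1-S2 drops to a single bond, and C3-C9 is drawn as a double bond in the product. The changed group stands directly on C1, an atom of the new bond C1-C3. Each product is a neutral five-membered ring of C1, S2, O4, C9 and C3, with sulfur and oxygen adjacent and a cyano group on each of C3 and C9. In it, C1 has four single bonds: to S2, to C3, to the methyl group and to the changed group.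

At 1.0 kcal/mol or less a gap counts as too close to call; the energies in both media rest on the geometries optimised in the gas phase; the two barriers have one kind of zero: the separated molecules; the numbers compared are electronic energies at B3LYP-D3(BJ)/def2-SVP. In the gas phase the calculation gives 8.8 kcal/mol for the pentafluorophenyl member and 6.9 kcal/mol for the ethyl member: the two lie 1.9 kcal/mol apart, and the ethyl member has the lower barrier. In a conductor-like polarizable continuum model of toluene the barrier is 8.9 kcal/mol for the pentafluorophenyl member and 7.0 kcal/mol for the ethyl member: the ethyl member has the lower one, by 1.9 kcal/mol. The pentafluorophenyl member's barrier moves by +0.1 kcal/mol from the gas phase to the conductor-like model of toluene, the ethyl member's by +0.1 kcal/mol: taken as the ethyl member's barrier less the pentafluorophenyl member's, the gap is -1.9 kcal/mol before the change and after, no move to the tenth. Over 562 counted pairs, made of 457 reactions of this class, a barrier's move has a median size of 1.6 kcal/mol, a gap's move one of 0.2 kcal/mol, and eight of ten gaps move by no more than 0.5 kcal/mol; counted over the 276 pairs whose gap is called in the gas phase: the same order in the conductor-like model of toluene in 243, the other order in none, too close to call in 33; this pair is one of those counted. With a further pair of the class in view, the gap in the gas phase carries over to the conductor-like model of toluene as it is, within 0.5 kcal/mol in eight cases of ten; the barriers themselves move at least twice as far: 1.6 kcal/mol in the median against 0.2 kcal/mol; none of these numbers says how accurate the continuum model is. Here the gap moves by 0.0 kcal/mol and so lies within the 0.5 kcal/mol that eight of ten keep; and the order stands: the lower barrier is the ethyl member's in the gas phase and in the conductor-like model of toluene.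

How often such an estimate holds was counted on some computed cases of the class; for further cases it may hold less often.

A basis as small as def2-SVP describes oxidised sulfur poorly. B3LYP-D3(BJ)/def2-SVP puts the gas-phase barriers too low: on the same geometries ωB97M-V/def2-TZVP gives 18.1 kcal/mol for the pentafluorophenyl member and 16.2 kcal/mol for the ethyl member.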